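The question: which bonds change in `O=[C:2]=[CH:9]/[CH:6]=[CH:3]\[CH:7]=[CH:5]\C(F)(F)F>>O=[C:2]1[CH:9]=[CH:6][CH:3]=[CH:7][C@@H:5]1C(F)(F)F`, and how high is the barrier of this step? C2-C5 is the new bond, and no bond breaks. C2-C9 drops to a single bond. C6-C3 drops to a single bond, and C7-C5 drops to a single bond. C9-C6 rises to a double bond, and C3-C7 rises to a double bond. So an open chain with three carbon-carbon double bonds becomes a ring with two.

Now the two ends of the chain. C2 is the central carbon of the ketene unit, double-bonded to oxygen and to C9. C5 is the other end: it bears one hydrogen and the trifluoromethyl group and is double-bonded to C7. Between them lie C9, C6, C3 and C7, each bearing one hydrogen. Across C6-C3 the reactant is drawn with C9 and C7 cis, and across C7-C5 the trifluoromethyl group stands trans to C3. The new bond joins the two ends, and the ring of the product holds six carbons: C2, C9, C6, C3, C7 and C5.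

In the product C2 is a ketone carbon that keeps its double bond to oxygen and has single bonds to C9 and C5. C5 is a saturated ring carbon carrying hydrogen, the trifluoromethyl group, C7 and C2, and the product is drawn with one configuration at this stereocentre. No hydrogen moves and no atom leaves, so reactant and product are isomers. What remains is how high the barrier to this closure stands.

Each number in a solvent rests on single points at the gas-phase geometries, in electronic energy at B3LYP-D3(BJ)/def2-SVP, and is set against the gas phase; the barrier is counted from the minimum at the reactant end of the path; up to 0.5 kcal/mol counts as about the same. The calculation finds a barrier of 8.0 kcal/mol in the gas phase for this ring closure. The conductor-like model lowers the barrier by 0.4 kcal/mol in acetonitrile and lowers it by 0.2 kcal/mol in toluene: both count as about the same as in the gas phase. SMD lowers the barrier by 0.6 kcal/mol in acetonitrile and lowers it by 0.3 kcal/mol in toluene: the second counts as about the same as in the gas phase. Which of the two continuum models is used, the conductor-like one or SMD, moves the barrier by no more than 0.5 kcal/mol for either solvent. By charge is meant the IAO charge. The labelled atoms are the six chain carbons as drawn, C2, C9, C6, C3, C7 and C5, and at them C2-C5 forms, C2-C9, C6-C3 and C7-C5 drop to single bonds, and C9-C6 and C3-C7 rise to double bonds. Signs aside, the labelled atoms bear about as much charge at the transition state as at the reactant end of the path. Take 100 steps computed alike whose labelled atoms bear about as much charge, signs aside, at the transition state: acetonitrile in the conductor-like model lowers the barrier in 48 of them, leaves it about the same in 35 and raises it in 17; this step is among the 35 with about the same barrier; in SMD acetonitrile lowers this step's barrier.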